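The bonds at issue carry their labels in the reaction `COC(OC)[CH2:4][CH2:2][O:7][CH:6]=[O:9]>>COC(OC)[CH:4]=[CH2:2].[O:7]=[CH:6][OH:9]`: H4-O9 forms, and H4-C4 and C2-O7 break. As drawn, from left to right, this step is an ester pyrolysis (syn elimination of an acid from a carboxylic or carbonic ester). The reactant `COC([CH2:4][CH2:2][O:7][CH:6]=[O:9])OC` is a formate ester on a three-carbon chain: O7 links the formyl carbon C6 to the methylene carbon C2, C2 is bonded to the methylene carbon C4, and C4 is bonded to a carbon that carries two methoxy groups and one hydrogen. H4 is one of the two hydrogens on C4. The product side holds two molecules. The alkene `[CH2:2]=[CH:4]C(OC)OC` has a terminal methylene group, C2, double-bonded to C4, and C4 keeps one hydrogen and the carbon with the two methoxy groups. The other molecule, `[O:7]=[CH:6][OH:9]`, is formic acid, in which C6 carries its own hydrogen, the carbonyl oxygen O7 and the hydroxyl oxygen O9. H4 passes from C4 to O9, the carbonyl oxygen of the ester. C4-C2 rises to a double bond, O7-C6 rises to a double bond, and C6-O9 drops to a single bond. At the transition state, H4, C4, C2, O7, C6 and O9 form a ring of six atoms. The comparison is of electronic energies in the gas phase; only the level of the energy changes: the geometries are those of B3LYP-D3(BJ)/def2-SVP; each reaction energy is taken between the separate, relaxed molecules of the two sides. This step's reaction energy reads 21.9 kcal/mol at B3LYP-D3(BJ)/def2-SVP and 18.7 kcal/mol at ωB97M-V/def2-TZVP, a shift of -3.2 kcal/mol. Among the 220 steps counted for this class, the same change of level shifts the reaction energy by -2.0 kcal/mol in the median, by -3.3 kcal/mol to -0.9 kcal/mol in eight of ten; among those counted, this step lies inside that span. With a further step of this class in hand, the class's rule gives its reaction energy at ωB97M-V/def2-TZVP as the one at B3LYP-D3(BJ)/def2-SVP less 2.0 kcal/mol, allowing 1.3 kcal/mol, that span's farthest reach from its median; that margin is on the change of level alone. On this step: 21.9 kcal/mol less 2.0 kcal/mol gives 19.9 kcal/mol; the value computed at ωB97M-V/def2-TZVP is 18.7 kcal/mol, a gap of 1.2 kcal/mol, inside the margin.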